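`CC[C:5]#[N+:3][CH2-:2].CO/[CH:4]=[CH:7]/C`

Start with the bonds to be made, C5-C4 and C2-C7, in the reaction as drawn: `CC[C:5]#[N+:3][CH2-:2].CO/[CH:4]=[CH:7]/C>>CC[C:5]1=[N:3][CH2:2][C@@H:7](C)[C@@H:4]1OC`. No bond has to be broken outright, and C4-C7 drops to a single bond.

Now read the reactants atom by atom. One reactant is `CC[C:5]#[N+:3][CH2-:2]`. Its C2 is a methylene end with a formal negative charge, bonded to N3, which carries the formal positive charge. N3 is triply bonded to C5, and C5 bears an ethyl group. The other reactant is `CO/[CH:4]=[CH:7]/C`. There C4 carries the methoxy group and C7 the methyl group, and a double bond joins the two.

Next, join the atoms yourself: C5 goes to C4 and C2 goes to C7, so a ring closes through C5, N3, C2, C7 and C4. The product is `CC[C:5]1=[N:3][CH2:2][C@@H:7](C)[C@@H:4]1OC`, a molecule with a five-membered ring. In that drawing the ethyl group still stands on C5, C4 keeps the methoxy group and C7 keeps the methyl group. The triple bond at N3 is drawn as a double bond there, and the formal charges on C2 and N3 are gone.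

As drawn, from left to right, this step is a 1,3-dipolar cycloaddition of a nitrile ylide to an alkene.

You need two conventions for the path. Unless something else is named, barriers are counted from the complex of the two partners and given in electronic energy, in the gas phase, at B3LYP-D3(BJ)/def2-SVP. Charges are IAO charges and bond orders are Wiberg bond orders in the IAO basis.

Now walk along the path from the reactant end, with your eye on four atoms. Take the pairs C5 and C4, C2 and C7: once 1% of the stretch of the path in which the bonds change lies behind, the electronic energy at B3LYP-D3(BJ)/def2-SVP in the gas phase has come to 8.8 kcal/mol above the complex of the two partners; C5-C4 measures 2.64 Å (bond order 0.06), C2-C7 measures 2.93 Å (0.05).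

Where does the transition state lie? The transition state is reached at 35% of the stretch of the path in which the bonds change. How high is it? The climb comes out as a 14.4 kcal/mol barrier at B3LYP-D3(BJ)/def2-SVP in the gas phase, in electronic energy, above the complex of the two partners. Beside it stands a 15.5 kcal/mol barrier at ωB97M-V/def2-TZVP//B3LYP-D3(BJ)/def2-SVP in the gas phase, in electronic energy, above the complex of the two partners.

Turn now to the two forming bonds, C5-C4 and C2-C7, at the saddle point itself. How far have they come there? At the transition state the two forming bonds stand, on average, at 26% of their change in bond order; under 40% counts as early and over 60% as late, so it is early; the per cent of the stretch measures something else, the place on the way. And do the two stand level at that point? At the transition state, C5-C4 and C2-C7 are about equally far along.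

Stay with C5-C4 and C2-C7 for the next question. Do they change together or one after the other? Along the path C2-C7 and C5-C4 change together. Where does each reach the midpoint of its change? C5-C4 reaches half of its change at 52% of the stretch of the path in which the bonds change, and C2-C7 reaches half of its change at 51% of that stretch.

Go back to your pairs, C5 and C4, C2 and C7, further along: once 73% of the stretch of the path in which the bonds change lies behind, the electronic energy at B3LYP-D3(BJ)/def2-SVP in the gas phase has come to 12.0 kcal/mol below the complex of the two partners; C5-C4 measures 1.97 Å (bond order 0.72), C2-C7 measures 1.98 Å (0.80).

The path goes on beyond the point at 73% of that stretch: the energy there is still 47.9 kcal/mol above the minimum at the product end of the path. For the whole step, the calculation finds a reaction energy of -59.9 kcal/mol at B3LYP-D3(BJ)/def2-SVP in the gas phase, in electronic energy, between the minima at the two ends of the path. This step's reaction energy is better taken from ωB97M-V/def2-TZVP, which on the same geometries gives -69.0 kcal/mol.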